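Let us begin at the reactant end of the path, before any bond has started to change. You have the whole step in front of you: `C[C@@H:8]1[CH2:2][C:1](c2ccncc2)=[N:9]1>>C/[CH:8]=[N:9]/[C:1](c1ccncc1)=[CH2:2]`. As drawn, from left to right, this step is a four-electron ring opening of a 1-azetine.

Now look at the left-hand side, `C[C@@H:8]1[CH2:2][C:1](c2ccncc2)=[N:9]1`. What kind of molecule is it? It is a neutral four-membered ring of three carbons and one nitrogen. Walk round it with me. C1 and N9 share the one double bond of that ring. N9 is bonded to C8, C8 to C2, and C2 back to C1, all by single bonds.

What sits on these four atoms? C1 bears a pyridine ring, attached through the carbon opposite the pyridine nitrogen. C2 is a methylene carbon, with two hydrogens and no other group. C8 bears a methyl group and one hydrogen, and as drawn it is a stereocentre. N9 bears no substituent at all. So look at the two ends of the bond that is going to break: on one side a bare methylene carbon, on the other a carbon with a methyl group. The pyridine ring stands on C1, right next to the methylene end.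

Now the right-hand side, `C/[CH:8]=[N:9]/[C:1](c1ccncc1)=[CH2:2]`. What has become of the four-membered ring? It is gone. The same four atoms now form an open chain that runs C8, N9, C1, C2, with the methyl group at the C8 end, a methylene at the C2 end and the pyridine ring still on C1. The double bond between C8 and N9 is drawn trans, with the methyl group and C1 on opposite sides, and the stereocentre at C8 is gone.

Which bonds change? C2-C8 breaks. C2-C1 rises to a double bond. N9-C8 rises to a double bond. C1-N9 drops to a single bond. No new pair of atoms becomes bonded: those last three links all join atoms that were neighbours in the ring from the start. C1 thus ends with its double bond to C2, and N9 with its double bond to C8.

How far a bond has come means the share that it has made of its change in Wiberg bond order between the path's two ends; energies are electronic, at B3LYP-D3(BJ)/def2-SVP, in the gas phase, counted from the minimum at the reactant end of the path. This step's barrier is 31.9 kcal/mol and its reaction energy -5.5 kcal/mol. The saddle point in numbers: C2-C8 2.11 Å (bond order 0.57). 45%: so far the breaking bond has come at the saddle point; over 284 steps of the class, computed alike, the median is 46%, and the middle eight tenths run from 44% to 50%: this step lies at the lower edge of that span, within a point of its end. Up to a reaction energy of -6.2 kcal/mol, their median, these steps make up the more downhill half, with saddle points at a median of 45%; the other half at 47%: in this class the bonds have come less far at the saddle points of the more downhill steps; this step is of the less downhill half. Three classes computed alike, in the order of their median reaction energies, each with that median and with the median of how far the bonds have come at its saddle points: 258 steps of the kind a 1,3-dipolar cycloaddition of an azomethine ylide to an alkene: -43.0 kcal/mol, 27%; 45 steps of the kind a 1,3-dipolar cycloaddition of an azimine to an alkene: -26.9 kcal/mol, 39%; this step's own class, 284 steps: -6.2 kcal/mol, 46%. Within 4 points of the median of this step's class: there lie eight of ten or more of its steps, and so much a next step of the class has to allow for; less far the more downhill that next step is.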